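The step as drawn is `c1(ccccc1)-c1c(c(C[N:8](CCC[CH2:1][Br:2])Cc2ccccc2Cl)nc2c1cc(cc2)Cl)C(=O)O>>C([N+:8]1(CCC[CH2:1]1)Cc1c(C(=O)O)c(c2cc(ccc2n1)Cl)-c1ccccc1)c1c(cccc1)Cl.[Br-:2]`. The forecaster's first thought on these structures was that a neutral molecule would turn into a pair of separated charges, and that this change would govern the energetics. As drawn, the step is a cyclisation in which an amine drives out bromide from its own chain. In the reactant N8 is a neutral amine nitrogen with three carbon substituents, and one of them is the four-carbon chain that carries Br2 on C1. The product is a cation with a five-membered ring, beside a bromide ion.

The forecaster reasoned that nothing around the developing ions would stabilise them. It pictured a late and strongly polarised transition state. It expected N8 to attack C1 from the back side. That picture should mean a well stretched C1-Br2 bond and a substantially formed N8-C1 bond. The forecaster argued that three alkyl-type substituents would make N8 a fairly good nucleophile. It expected the benzyl and quinolinylmethyl groups to withdraw a little electron density. The forecaster reasoned that closure to five members should freeze only a few rotors, though the tether should bend the attack somewhat from linear. It thought the large polarisable framework might stabilise the charge. The forecaster assumed that internal contacts in the reactant might offset part of this gain. The forecaster concluded with one figure for the barrier and one length for each of the two changing bonds.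

OrbMol v2 (a neural network potential) produced coordinates and energies. Throughout, numbers mean gas-phase free energy (1 atm, 298 K, low modes treated after Grimme), measured from the starting minimum, unless noted. The calculation yields a barrier that comes to 30.2 kcal/mol. The blind forecast of 25.0 kcal/mol for the barrier lay 5.2 kcal/mol too low. The ring closure carries a 10.5 kcal/mol reaction energy from one end of the path to the other, the products lying together as an ion pair. The path was traced from one starting conformer.

Next come the two bonds. GFN2-xTB yielded the bond orders, of Wiberg's kind. The computed structure has a bond order of 0.28 for N8-C1 at the transition state, beside a bond order of 0.58 for C1-Br2. These bond orders put the transition state earlier than the forecaster pictured. For the departing bromide, the optimised geometries give a C1-Br2 distance of 1.95 Å at the start of the path and C1-Br2 at 2.48 Å at the transition state. The guess of 2.60 Å for C1-Br2 came out 0.12 Å too long. Turning to N8 and C1, the optimised geometries have N8-C1 measuring 2.12 Å in the transition state and N8-C1 at 1.52 Å at the product end. The blind forecast of 2.05 Å for N8-C1 in the transition structure came out 0.07 Å too short. The potential imitates ωB97M-V in def2-TZVPD. The reaction energy is uphill only because nothing solvates the ions in the gas phase: in a polar solvent such a ring closure runs downhill, to the ammonium salt.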